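Faced with `c1cc[n:6]cc1.CC[C@H](C)[CH2:8][Cl:3]>>CC[C@H](C)[CH2:8][n+:6]1ccccc1.[Cl-:3]`, the forecaster pictured N6 attacking C8 from the back side and chloride leaving from C8. The step drawn here, read from left to right, is a Menshutkin-type alkylation of an azine at nitrogen by an alkyl halide. Partner A is `c1cc[n:6]cc1`, which bears N6, and partner B is `CC[C@H](C)[CH2:8][Cl:3]`, which bears Cl3 and C8. Partner A is a six-membered ring with one nitrogen atom. In partner B, C8 is a methylene carbon bonded to Cl3 and to a carbon that bears a methyl group and an ethyl group. N6-C8 forms and C8-Cl3 breaks, and two neutral molecules become a cation with its charge at N6 and a chloride anion.

The forecaster argued that the branch one atom from C8 would hinder the approach of N6 and add a moderate penalty. It judged the ring nitrogen a reasonable but not strong nucleophile. It judged chloride a moderate leaving group. The forecaster concluded that these features would give a barrier noticeably above that of an unbranched primary chloride. The forecaster expected C8-Cl3 to be stretched well beyond its normal length at the transition state because chloride would have to develop negative charge before it departed. It expected N6-C8 to stay long and the branch to push N6 somewhat farther out. The forecaster concluded that the transition state would be central.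

Now the optimised structures. The path has a single stage. The path opens with a C8-Cl3 distance of 1.84 Å at the reactant end of the path. The optimised saddle point has a C8-Cl3 distance of 2.39 Å at the transition state, and the forecast of 2.35 Å for C8-Cl3 came out 0.04 Å too short, which counts as a hit. On the nitrogen side stands an N6-C8 distance of 2.23 Å. The forecast of 2.10 Å for N6-C8 came out 0.13 Å too short, which counts as a hit. The path closes with an N6-C8 distance of 1.48 Å at the product end of the path. The three reacting atoms make an angle N6-C8-Cl3 of 158° at the transition state.

By bond order is meant the Wiberg bond order in the IAO basis, at B3LYP-D3(BJ)/ma-def2-SVP (with p functions on hydrogen). How far have the two bonds changed at the saddle point? Here the calculation has N6-C8 with a bond order of 0.29 at the transition state and C8-Cl3 with a bond order of 0.44. N6-C8 stands at 30% of its change in bond order, and C8-Cl3 stands at 53% of its change in bond order. On average the two forming and breaking bonds stand at 42% of their change in bond order; the blind forecast that the transition state would be central holds: this is a central transition state.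

The energies come next. Unless something else is named, an energy here is an electronic energy at ωB97M-V/def2-TZVP on geometries from B3LYP-D3(BJ)/ma-def2-SVP (with p functions on hydrogen) in a conductor-like polarizable continuum model of acetonitrile, and a barrier is counted from the separated molecules; the geometries were optimised in that medium too. How do the frontier orbitals of the two partners line up? The gap from the HOMO of partner B to the LUMO of partner A at B3LYP-D3(BJ)/ma-def2-SVP (with p functions on hydrogen), 7.0 eV, is smaller than the gap from the HOMO of partner A to the LUMO of partner B at B3LYP-D3(BJ)/ma-def2-SVP (with p functions on hydrogen), 7.5 eV. What does it cost to bring each partner into the shape of the saddle point, and what does their contact return? The 0.2 kcal/mol of electronic energy to distort partner A, the 21.3 kcal/mol of electronic energy to distort partner B and the electronic interaction energy of -8.3 kcal/mol between them add up to the barrier of 13.2 kcal/mol in electronic energy above the separated molecules at B3LYP-D3(BJ)/ma-def2-SVP (with p functions on hydrogen) in a conductor-like polarizable continuum model of acetonitrile. The step as a whole has a reaction energy of -12.4 kcal/mol in electronic energy between the separate, relaxed molecules of the two sides at ωB97M-V/def2-TZVP//B3LYP-D3(BJ)/ma-def2-SVP (with p functions on hydrogen) in a conductor-like polarizable continuum model of acetonitrile. What part does the medium play in the climb? Going from the gas phase to a conductor-like polarizable continuum model of acetonitrile at B3LYP-D3(BJ)/ma-def2-SVP (with p functions on hydrogen), both on the geometries optimised in a conductor-like polarizable continuum model of acetonitrile, in electronic energy, lowers the barrier, counted from the separated molecules, by 8.1 kcal/mol. The height of the barrier remains to be settled. Keeping the structures of the saddle point and of the minima on both sides as B3LYP-D3(BJ)/ma-def2-SVP (with p functions on hydrogen) gave them, the barrier in electronic energy above the separated molecules in a conductor-like polarizable continuum model of acetonitrile is 13.2 kcal/mol at B3LYP-D3(BJ)/ma-def2-SVP (with p functions on hydrogen), 16.0 kcal/mol at B3LYP-D3(BJ)/def2-TZVP, 22.4 kcal/mol at M06-2X/def2-TZVP, 19.7 kcal/mol at PBE0-D3(BJ)/def2-TZVP and 20.8 kcal/mol at ωB97M-V/def2-TZVP. The blind forecast of 25.5 kcal/mol for the barrier in electronic energy above the separated molecules at ωB97M-V/def2-TZVP//B3LYP-D3(BJ)/ma-def2-SVP (with p functions on hydrogen) in a conductor-like polarizable continuum model of acetonitrile came out 4.7 kcal/mol too high.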